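Two bonds have to be made in `O=C1CC[N+:5](=[CH2:6])[N-:7]1.C[C:9](CC(F)F)=[O:4]>>C[C@@:9]1(CC(F)F)[CH2:6][N:5]2CCC(=O)[N:7]2[O:4]1`: C6-C9 and N7-O4. No bond has to break outright: C6-N5 drops to a single bond, and C9-O4 drops to a single bond. C6 is the methylene carbon on N5, and C9 is the carbonyl carbon of the ketone, which also carries a methyl group and a difluoroethyl group. O4 is the oxygen of that carbonyl group. N5 bears a formal positive charge and N7 a formal negative one, and the product carries neither. The product is a bicycle of two five-membered rings that share a nitrogen-nitrogen bond. The transition state has the endo shape: the methyl group on C9 points to the side of the dipole's middle atom, N5.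

As drawn, from left to right, this step is a 1,3-dipolar cycloaddition of an azomethine imine to a carbonyl group. This way round is one of two ways in which these two partners could add; calculation alone does not settle which way such partners take in an experiment.

How high is the barrier of this step? And what does that one word count: which kind of energy, from which zero, at which level? A convention comes in here: the level is ωB97M-V/def2-TZVP//B3LYP-D3(BJ)/def2-SVP in the gas phase, the energies are given in electronic energy and a barrier is counted from the separated molecules, unless something else is named. On this footing, the calculation finds a 22.4 kcal/mol barrier at ωB97M-V/def2-TZVP//B3LYP-D3(BJ)/def2-SVP in the gas phase, in electronic energy, above the separated molecules.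

The same saddle point carries other numbers once the bare electronic energy is dressed with further terms. Zero-point vibration is the next term, and with it the step shows a 24.5 kcal/mol barrier at ωB97M-V/def2-TZVP//B3LYP-D3(BJ)/def2-SVP in the gas phase, in electronic energy with zero-point energy, above the separated molecules. Thermal terms lead on to a 23.5 kcal/mol barrier at ωB97M-V/def2-TZVP//B3LYP-D3(BJ)/def2-SVP in the gas phase, in enthalpy, above the separated molecules. The free energy of activation is the difference in Gibbs free energy between the transition state and the reactants, each taken at a stated temperature and in a stated standard state. Its starting value here is a 38.7 kcal/mol barrier at ωB97M-V/def2-TZVP//B3LYP-D3(BJ)/def2-SVP in the gas phase, in free energy (harmonic, 1 atm), above the separated molecules. A separate treatment of the low modes gives a 39.0 kcal/mol barrier at ωB97M-V/def2-TZVP//B3LYP-D3(BJ)/def2-SVP in the gas phase, in free energy (low modes after Grimme, 1 atm), above the separated molecules. The standard state is the last choice in this series. With the harmonic modes, the step has a 36.8 kcal/mol barrier at ωB97M-V/def2-TZVP//B3LYP-D3(BJ)/def2-SVP in the gas phase, in free energy (harmonic, 1 M), above the separated molecules. With the low modes after Grimme, it has a 37.1 kcal/mol barrier at ωB97M-V/def2-TZVP//B3LYP-D3(BJ)/def2-SVP in the gas phase, in free energy (low modes after Grimme, 1 M), above the separated molecules.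

What happens to the electronic barrier when the structures stay as they are and only the functional and basis set change? On the geometries optimised at B3LYP-D3(BJ)/def2-SVP, the saddle point's and those of the minima on both sides, the barrier in electronic energy above the separated molecules in the gas phase comes to 17.9 kcal/mol at B3LYP-D3(BJ)/def2-SVP, 18.9 kcal/mol at M06-2X/6-31G(d), 21.3 kcal/mol at PBE0-D3(BJ)/def2-TZVP, 21.3 kcal/mol at ωB97X-D/6-311+G(d,p) and 22.4 kcal/mol at ωB97M-V/def2-TZVP. Each of these values can also be set against the level on which the geometries were optimised. From B3LYP-D3(BJ)/def2-SVP to M06-2X/6-31G(d)//B3LYP-D3(BJ)/def2-SVP the barrier, counted from the separated molecules, moves by 1.0 kcal/mol: the two values count as about the same; both barriers are in electronic energy in the gas phase. Next, from B3LYP-D3(BJ)/def2-SVP to PBE0-D3(BJ)/def2-TZVP//B3LYP-D3(BJ)/def2-SVP the barrier, counted from the separated molecules, rises by 3.4 kcal/mol; both barriers are in electronic energy in the gas phase. For the remaining comparison, from B3LYP-D3(BJ)/def2-SVP to ωB97X-D/6-311+G(d,p)//B3LYP-D3(BJ)/def2-SVP the barrier, counted from the separated molecules, rises by 3.4 kcal/mol; both barriers are in electronic energy in the gas phase.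

That leaves the far end of the path, the bicyclic product. The step has a 21.9 kcal/mol reaction energy at ωB97M-V/def2-TZVP//B3LYP-D3(BJ)/def2-SVP in the gas phase, in electronic energy, between the minima at the two ends of the path. It also has a 29.6 kcal/mol reaction energy at B3LYP-D3(BJ)/def2-SVP in the gas phase, in electronic energy, between the minima at the two ends of the path.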